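Notes to self on the allyl vinyl ether step `OC/[CH:9]=[CH:8]\[O:7][CH2:2][CH:5]=[CH2:6]>>OC[C@H:9]([CH2:6][CH:5]=[CH2:2])[CH:8]=[O:7]`. Start with what is drawn in `OC/[CH:9]=[CH:8]\[O:7][CH2:2][CH:5]=[CH2:6]`. O7 is the ether oxygen. On one side it carries the methylene C2, which is joined to C5, and C5 is double-bonded to the terminal methylene C6. On the other side O7 sits on C8, which is double-bonded to C9, and C9 bears the hydroxymethyl group. The hydroxyl oxygen has no label and takes no part in the bond changes.

Now the product `OC[C@H:9]([CH2:6][CH:5]=[CH2:2])[CH:8]=[O:7]`. C9-C6 forms and O7-C2 breaks. C8-O7 rises to a double bond, giving the aldehyde. C2-C5 rises to a double bond as well. C9-C8 drops to a single bond and C5-C6 drops to a single bond. C9 ends up as a stereocentre with four different neighbours: the hydroxymethyl group, the aldehyde carbon C8, the allyl carbon C6 and a hydrogen. At the saddle point the reacting atoms form a ring of six atoms, and its shape is a chair.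

All stationary points, meaning the saddle point and the minima on both sides, were optimised at B3LYP-D3(BJ)/def2-SVP; every other level is a single point on those geometries. Convention for everything below: the level is B3LYP-D3(BJ)/def2-SVP in the gas phase and the energies are given in electronic energy, unless something else is named; a barrier is counted from the reactant at its lowest located minimum.

Questions to keep in mind. How far does the barrier of this one step differ when the level is changed? Which way does each shift go?

Shifts come ahead of the absolute values, taking the levels by name. Keeping the basis set and leaving out the D3 term, going from B3LYP-D3(BJ)/def2-SVP to B3LYP/def2-SVP//B3LYP-D3(BJ)/def2-SVP, in electronic energy in the gas phase, raises the barrier, counted from the reactant at its lowest located minimum, by 3.6 kcal/mol. For the Pople basis set, going from B3LYP-D3(BJ)/def2-SVP to B3LYP/6-31G(d)//B3LYP-D3(BJ)/def2-SVP, in electronic energy in the gas phase, raises the barrier, counted from the reactant at its lowest located minimum, by 2.3 kcal/mol (this shift includes the effect of dropping the dispersion correction). As for the remaining level, going from B3LYP-D3(BJ)/def2-SVP to ωB97X-D/6-311+G(d,p)//B3LYP-D3(BJ)/def2-SVP, in electronic energy in the gas phase, raises the barrier, counted from the reactant at its lowest located minimum, by 5.8 kcal/mol.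

Next the barriers themselves, same order. The reference value is a barrier in electronic energy above the reactant at its lowest located minimum at B3LYP-D3(BJ)/def2-SVP in the gas phase that comes to 23.4 kcal/mol. The single point with the D3 term left out yields a barrier in electronic energy above the reactant at its lowest located minimum at B3LYP/def2-SVP//B3LYP-D3(BJ)/def2-SVP in the gas phase that comes to 27.0 kcal/mol. Then comes a barrier in electronic energy above the reactant at its lowest located minimum at B3LYP/6-31G(d)//B3LYP-D3(BJ)/def2-SVP in the gas phase that comes to 25.7 kcal/mol. The list closes with a barrier in electronic energy above the reactant at its lowest located minimum at ωB97X-D/6-311+G(d,p)//B3LYP-D3(BJ)/def2-SVP in the gas phase that comes to 29.2 kcal/mol.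

Reaction energies get their own paragraph. For the geometry's own level the calculation finds a reaction energy of -19.8 kcal/mol in electronic energy between the separate, relaxed molecules of the two sides at B3LYP-D3(BJ)/def2-SVP in the gas phase. The next entry is a reaction energy of -18.3 kcal/mol in electronic energy between the separate, relaxed molecules of the two sides at B3LYP/def2-SVP//B3LYP-D3(BJ)/def2-SVP in the gas phase. After that I have a reaction energy of -18.8 kcal/mol in electronic energy between the separate, relaxed molecules of the two sides at B3LYP/6-31G(d)//B3LYP-D3(BJ)/def2-SVP in the gas phase. The final entry is a reaction energy of -21.9 kcal/mol in electronic energy between the separate, relaxed molecules of the two sides at ωB97X-D/6-311+G(d,p)//B3LYP-D3(BJ)/def2-SVP in the gas phase.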